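Look first at what sits on the atoms that will react. In `[CH:2]#[N+:6][NH-:5]` the chain runs C2, N6, N5: C2 at one end carries a single hydrogen, N5 at the other end carries a single hydrogen and the formal negative charge, and the central N6 carries the formal positive charge. In `CO/[CH:1]=[CH:4]/C` the double bond joins C1 and C4. C1 bears the methoxy group and C4 bears the methyl group, and each also keeps one hydrogen.

The two ends of the chain add across that double bond, and a five-membered ring closes. There are two ways to line the molecules up. On the path called methoxy-bearing carbon at carbon, C2-C1 and N5-C4 form, giving `CO[C@@H:1]1[CH:2]=[N:6][NH:5][C@H:4]1C`, with the methoxy group on the ring carbon joined to C2. On the path called methoxy-bearing carbon at nitrogen, C2-C4 and N5-C1 form, giving `CO[C@H:1]1[NH:5][N:6]=[CH:2][C@@H:4]1C`, with the methoxy group on the ring carbon joined to N5. In both rings C2 and N6 stay joined, now by a double bond as drawn, and C1-C4 drops to a single bond.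

From these structures the forecaster reasoned that the oxygen of the methoxy group would push electron density onto C4. It reasoned that C1 would be left electron-poor and able to carry positive charge next to the oxygen. The forecaster thought that C2 would be the electrophilic end of the dipole and N5 the nucleophilic end. The forecaster argued that C4 should reach toward C2 and that C1 should close onto N5. On the other path the two polarizations would fight one another. The forecaster expected that the methoxy-bearing carbon at nitrogen path would have the lower barrier. It guessed a size for the gap between the two barriers as well.

Energies are given in electronic energy at ωB97M-V/def2-TZVP//B3LYP-D3(BJ)/def2-SVP in the gas phase, unless something else is named, and a barrier is counted from the separated molecules. As to the order of the two barriers, the blind forecast that the methoxy-bearing carbon at nitrogen path would have the lower barrier holds: the barrier in electronic energy above the separated molecules at ωB97M-V/def2-TZVP//B3LYP-D3(BJ)/def2-SVP in the gas phase on the methoxy-bearing carbon at carbon path, 12.7 kcal/mol, is higher than that on the methoxy-bearing carbon at nitrogen path, 10.4 kcal/mol. The blind forecast of 4.0 kcal/mol for the gap by which the methoxy-bearing carbon at nitrogen path would lie below the other, both barriers taken in electronic energy above the separated molecules at ωB97M-V/def2-TZVP//B3LYP-D3(BJ)/def2-SVP in the gas phase, came out 1.7 kcal/mol too large, which counts as a hit.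

Now to the two transition states, where the reacting atoms form a ring of five atoms on each path. Bond orders are Wiberg bond orders in the IAO basis and charges are IAO charges, at B3LYP-D3(BJ)/def2-SVP. On the path that joins C2 to C1, the optimised structure has lengths of 2.22 Å for C2-C1 and 2.43 Å for N5-C4 at the transition state of the methoxy-bearing carbon at carbon path. On the path that joins C2 to C4, the saddle point has lengths of 2.18 Å for C2-C4 and 2.61 Å for N5-C1 at the transition state of the methoxy-bearing carbon at nitrogen path. At the transition state of the methoxy-bearing carbon at nitrogen path, C2-C4 is further along than N5-C1. Seen against the whole reaction, the transition state is early in both paths.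

Setting the two paths side by side, the methoxy-bearing carbon at nitrogen path is favoured over the methoxy-bearing carbon at carbon path, of the paths computed: the barrier in electronic energy above the separated molecules at ωB97M-V/def2-TZVP//B3LYP-D3(BJ)/def2-SVP in the gas phase of the methoxy-bearing carbon at nitrogen path lies 2.3 kcal/mol below that of the methoxy-bearing carbon at carbon path. Beyond the saddle points lie the two ring products, and for them the reaction energy in electronic energy between the separate, relaxed molecules of the two sides at ωB97M-V/def2-TZVP//B3LYP-D3(BJ)/def2-SVP in the gas phase on the methoxy-bearing carbon at nitrogen path, -68.9 kcal/mol, is lower than that on the methoxy-bearing carbon at carbon path, -64.0 kcal/mol.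

What charge do the atoms of the new ring carry at the two saddle points? Starting with the carbon end of the chain, the charge on C2 at the transition state of the methoxy-bearing carbon at carbon path, -0.15 e, is more positive than that at the transition state of the methoxy-bearing carbon at nitrogen path, -0.18 e. Turning to the nitrogen end, the charge on N5 at the transition state of the methoxy-bearing carbon at carbon path, -0.38 e, is more positive than that at the transition state of the methoxy-bearing carbon at nitrogen path, -0.42 e. For the two carbons of the double bond, the path that joins C2 to C1 has 0.05 e on C1 at the transition state of the methoxy-bearing carbon at carbon path and -0.17 e on C4. The path that joins C2 to C4 has 0.10 e on C1 at the transition state of the methoxy-bearing carbon at nitrogen path and -0.21 e on C4.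

A second pair of barriers comes from the geometry calculation itself: the barrier in electronic energy above the separated molecules at B3LYP-D3(BJ)/def2-SVP in the gas phase on the methoxy-bearing carbon at carbon path, 9.5 kcal/mol, is higher than that on the methoxy-bearing carbon at nitrogen path, 6.6 kcal/mol.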